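How high is the barrier to turning an amide about its carbon-nitrogen bond when the nitrogen carries an aromatic ring? Two drawings put this question: case A, `c1(cc(n2n[c:5]([n:1]c2n1)[C:6](=[O:2])[NH:7][c:4]1c(C(=O)N)sc[cH:8]1)C)-c1ccccc1`, and case B, `c1c[c:12](ccc1F)[C:14]([NH:15][c:11]1[c:9]2n(cc(-c3ccc(Cl)cc3)c1)c(C)nn2)=[O:13]`. In each the step is a turn around the bond from carbon to nitrogen in an N-aryl amide. Each nitrogen holds one hydrogen and one aromatic ring carbon, and each carbonyl carbon also holds an aromatic ring carbon. Energies and structures were obtained with OrbMol v2, a neural network potential. The rings at the moving part are another matter: in case A, C6 sits on C5 of a triazole ring fused to a pyrimidine ring, with N1 beside C5, and N7 sits on C4 of a thiophene ring whose neighbouring ring carbon bears a second amide group; in case B, C14 sits on C12 of a fluorophenyl ring, and N15 sits on C11 of a pyridine ring fused to a triazole ring, beside the fusion carbon C9. These molecules differ in more than the groups beside the axis. Case A bears a methyl and a phenyl group on its pyrimidine ring, whereas case B bears a methyl group on its triazole ring and a chlorophenyl group on its pyridine ring. At the start C4 of case A stands on the side of O2, and at the end H7 does; C11 and H15 of case B trade places: C11 is on the side of O13 at the start, H15 at the end. Values are gas-phase electronic energy, counted from the first minimum. The rotation passes a saddle point 19.9 kcal/mol above the start for case A, and it meets a barrier of 14.5 kcal/mol for case B. Each barrier comes from one starting conformer only. The second minimum of case A sits 7.7 kcal/mol above the first, which leaves a return barrier of case A of 12.2 kcal/mol. At the saddle point both groups on N7 of case A lean toward O2, one on each face of the carbonyl plane. At the transition state the dihedral angle O2-C6-N7-H7 of case A comes to 73°; it is about 180° at the start and about 15° at the end; the torsion angle O2-C6-N7-C4 of case A goes from about 0° at the start to -71° in the transition structure and to about -175° at the end. At the saddle point C6-N7 of case A comes to 1.43 Å; it is 1.36 Å at the start and 1.37 Å at the end; the total of the bond angles around N7 of case A moves from 360° through about 350° at the saddle to 359°. At the start C6-O2 of case A is 1.21 Å, at the transition state 1.20 Å, at the end 1.21 Å, and C6-C5 of case A stays at 1.50 Å throughout. Toward the triazole ring, the contact H7···N1 of case A moves from 2.3 Å through 3.5 Å in the transition structure to 3.9 Å. A turn about C5-C6 of case A comes with the motion, and on the thiophene side, at the transition state the tilt about N7-C4, counted from flat, of case A comes to about 30°; it is about 5° at the start and about 30° at the end. The potential was trained to match ωB97M-V with def2-TZVPD. The end of case B lies 5.1 kcal/mol above the start, and from there the path crosses a barrier of 9.4 kcal/mol for the way back of case B. At the transition state both groups on N15 of case B lean toward O13, one on each face of the carbonyl plane. The torsion angle O13-C14-N15-H15 of case B is about 175° at the start, 74° at the transition state and about 15° at the end; at the saddle point the dihedral angle O13-C14-N15-C11 of case B comes to -66°; it is about -5° at the start and about -160° at the end. At the transition state C14-N15 of case B comes to 1.44 Å; it is 1.37 Å at the start and 1.38 Å at the end; at the start the angle sum at N15 of case B is 360°, at the saddle point about 350°, at the end 360°. A turn about C14-C12 of case B comes with the motion, and at the transition state C14-C12 of case B comes to 1.48 Å; it is 1.50 Å at the start and 1.50 Å at the end. Each molecule has a single located saddle point here, and others may exist. On the pyridine side, the twist about C11-N15 (zero when flat) of case B goes from about 5° at the start to about 20° at the transition state and to about 15° at the end. The barrier of case A is 5.4 kcal/mol higher than that of case B.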